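`CC[c:4]1o[cH:9][cH:7][cH:8]1.N#C[C:1](C#N)=[CH2:3]`

On seeing the two structures, the forecaster thought of a cycloaddition between a furan and an alkene that carries two cyano groups on one carbon. The drawing itself says this much: C4 is the ring carbon that bears the ethyl group, C9 is the ring carbon on the other side of the oxygen and bears a hydrogen, C1 carries both cyano groups, and C3 is a plain methylene end. The new bonds are C4-C1 and C9-C3, and with them an oxygen-bridged bicycle closes.

The forecaster reasoned that the two cyano groups should make the alkene a strong electrophile. It reasoned that the ethyl group would make the furan a better nucleophile at its ends. The barrier was therefore expected to be an easy one for a cycloaddition, and the forecaster thought that the furan would still have to give up some of its ring stabilisation on the way. For the geometry, the forecaster argued that attack should go to the methylene end, since the negative charge would then collect on the carbon with the two cyano groups. The forecaster concluded that C9-C3 would be the tighter contact at the saddle point, and it reasoned that C4-C1 would stay well apart. The forecaster judged that so reactive an alkene should place the saddle point early on the path.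

Now to the calculation, and to names for the two molecules: partner A is `CC[c:4]1[cH:8][cH:7][cH:9]o1`, which bears C4, C7, C8 and C9, and partner B is `[CH2:3]=[C:1](C#N)C#N`, which bears C1 and C3. The reacting atoms form a ring of six atoms at the saddle point, and the question is how that ring is drawn together on its two open sides. On the side of the ethyl group and the cyano groups, the optimised structure has C4-C1 at 2.82 Å at the transition state. The forecast of 2.75 Å for C4-C1 is 0.07 Å shorter than the calculated value and counts as a hit. On the other side, where the methylene end meets the furan, the same structure shows C9-C3 at 1.88 Å. For this contact, the forecast of 2.12 Å for C9-C3 is 0.24 Å longer than the calculated value.

Distances say where the atoms are; how much bonding there is between them needs another measure. Throughout what comes next, bond orders are Wiberg bond orders in the IAO basis and charges are IAO charges. By that measure, C4-C1 has made 13% of its change in bond order at the transition state, and C9-C3 has made 58% of its change in bond order. The vibration that carries the system over the saddle point is a single imaginary frequency of 354i cm-1, and C9-C3 makes up 94% of the stretching of the two forming bonds in the imaginary mode. Electron density has moved between the molecules as well: partner A has given up 0.36 e of charge at the transition state. Over both new bonds, the two forming bonds have made 35% of their change in bond order on average at the transition state. As to where the saddle point lies on the path, the blind forecast that the transition state would be early holds: this is an early transition state.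

What remains is the height of the climb. A word on bookkeeping: unless something else is named, an energy here is an electronic energy at B3LYP-D3(BJ)/def2-SVP in the gas phase, and a barrier is counted from the separated molecules. The product side comes with a reaction energy in electronic energy between the separate, relaxed molecules of the two sides at B3LYP-D3(BJ)/def2-SVP in the gas phase that comes to -10.0 kcal/mol. For the climb itself the computed result is a 1.0 kcal/mol barrier in electronic energy above the separated molecules at B3LYP-D3(BJ)/def2-SVP in the gas phase. Set against that number, the blind forecast of 14.0 kcal/mol for the barrier in electronic energy above the separated molecules at B3LYP-D3(BJ)/def2-SVP in the gas phase lies 13.0 kcal/mol over the calculated value.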